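Read the two reactants as drawn: the propyl member `CCC[C:4]1=[C:1](C(C)(C)C)[O:7][C:3](=[O:2])[C:5]1=[O:8]` and the 2-furyl member `CC(C)(C)[C:1]1=[C:4](c2ccco2)[C:5](=[O:8])[C:3](=[O:2])[O:7]1`. Each is a five-membered ring of C1, C4, C5, C3 and O7. C1 carries the tert-butyl group and is joined to the ring oxygen O7. C3 and C5 are neighbouring carbonyl carbons, and C4 is double-bonded to C1. The two bonds that break are O7-C3 and C3-C5, and C3 leaves with O2 as carbon monoxide. What stays behind is a ketene. C5-C4 and C1-O7 rise to double bonds, C3-O2 rises to a triple bond and C4-C1 drops to a single bond. The one change is the group on C4, a propyl chain in one member and a 2-furyl ring in the other. That group stands on an atom next to C5, one of the two atoms that give up a bond to C3.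

What could a group on C4 do to the two bonds that break? The forecaster reasoned that a group able to spread charge and extend conjugation should lower the barrier. It expected the furyl ring to donate into the carbons during the bond-breaking and to stabilize the emerging ketene by extending its pi system. The propyl chain should offer only weak inductive donation and no such pi stabilization. It judged that the furyl ring's conjugation in the reactant should offset only part of that gain. The forecaster expected the 2-furyl member to have the lower barrier, and it guessed a size for the gap.

What has to be known is how high each barrier stands. Barriers are counted from the reactant at its lowest located minimum; unless something else is named they are given in electronic energy, in the gas phase, at ωB97M-V/def2-TZVP//B3LYP-D3(BJ)/def2-SVP. Turning to the two barriers: the blind forecast that the 2-furyl member would have the lower barrier holds: the barrier in electronic energy above the reactant at its lowest located minimum at ωB97M-V/def2-TZVP//B3LYP-D3(BJ)/def2-SVP in the gas phase for the 2-furyl member, 31.5 kcal/mol, is lower than that for the propyl member, 35.0 kcal/mol. For the gap itself, the blind forecast of 2.0 kcal/mol for the gap by which the 2-furyl member would lie below the other, both barriers taken in electronic energy above the reactant at its lowest located minimum at ωB97M-V/def2-TZVP//B3LYP-D3(BJ)/def2-SVP in the gas phase, came out 1.5 kcal/mol too small, which counts as a hit. Member against member, the calculation has it that the barrier in electronic energy above the reactant at its lowest located minimum at ωB97M-V/def2-TZVP//B3LYP-D3(BJ)/def2-SVP in the gas phase of the propyl member lies 3.5 kcal/mol above that of the 2-furyl member.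

A sceptic now wants to see each saddle point: how far O7-C3 and C3-C5 have come, and what charges sit on O7, C3 and C5. The bond orders are of Wiberg's kind, in the IAO basis and the charges are IAO charges, at B3LYP-D3(BJ)/def2-SVP. Measured in these terms, the two members are about the same in the mean share of their change in bond order that the two breaking bonds have made, the charge on O7, the charge on C3, the charge on C5 and the synchronicity, all at the transition state. Where on the path do the two saddle points sit? The transition state is late in both members.

And where does the step end, once carbon monoxide has gone? The reaction energy in electronic energy between the separate, relaxed molecules of the two sides at ωB97M-V/def2-TZVP//B3LYP-D3(BJ)/def2-SVP in the gas phase for the 2-furyl member, 16.0 kcal/mol, and that for the propyl member, 16.3 kcal/mol, are about the same.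

One more pair of barriers remains to be checked, those from the method that supplied the geometries. The barrier in electronic energy above the reactant at its lowest located minimum at B3LYP-D3(BJ)/def2-SVP in the gas phase for the 2-furyl member, 34.8 kcal/mol, and that for the propyl member, 35.5 kcal/mol, are about the same.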